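On the left of `CS[C:7](=[S:8])[O:4][C:1]1(C#N)CCC[CH2:3]1>>CS[C:7]([SH:8])=[O:4].N#C[C:1]1=[CH:3]CCC1`, the ring carbon C1 carries a cyano group and the oxygen O4, and O4 leads on to C7, which holds the doubly bonded sulfur S8 and a methylthio group. Next to C1 in the five-membered ring stands C3, and C3 holds H3.

What must change? H3-C3 breaks, H3-S8 forms and C1-O4 breaks. C3-C1 rises to a double bond, O4-C7 rises to a double bond, and C7-S8 drops to a single bond. The step drawn here, read from left to right, is a Chugaev elimination. At the saddle point the reacting atoms form a ring of six atoms.

Where does the energy of this step come from? The saddle point and the minima on both sides were optimised at B3LYP-D3(BJ)/def2-SVP, and every other level is a single point on those geometries. Here the level is B3LYP-D3(BJ)/def2-SVP in the gas phase, energies are told in electronic energy and a barrier is measured from the reactant at its lowest located minimum, save where something else is named.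

What does each of the other levels do to the barrier, and by how much? Start with the level nearest by name. Going from B3LYP-D3(BJ)/def2-SVP to B3LYP/def2-SVP//B3LYP-D3(BJ)/def2-SVP, in electronic energy in the gas phase, moves the barrier, counted from the reactant at its lowest located minimum, by 0.9 kcal/mol: the two values count as about the same.

What does another functional on the same basis set do? Going from B3LYP-D3(BJ)/def2-SVP to PBE0-D3(BJ)/def2-SVP//B3LYP-D3(BJ)/def2-SVP, in electronic energy in the gas phase, raises the barrier, counted from the reactant at its lowest located minimum, by 3.1 kcal/mol.

And that functional on the other basis set? Going from B3LYP-D3(BJ)/def2-SVP to PBE0-D3(BJ)/def2-TZVP//B3LYP-D3(BJ)/def2-SVP, in electronic energy in the gas phase, raises the barrier, counted from the reactant at its lowest located minimum, by 2.7 kcal/mol.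

Two further functionals remain, one on each basis set. On the second basis set, going from B3LYP-D3(BJ)/def2-SVP to ωB97M-V/def2-TZVP//B3LYP-D3(BJ)/def2-SVP, in electronic energy in the gas phase, raises the barrier, counted from the reactant at its lowest located minimum, by 8.9 kcal/mol. Back on the first basis set, going from B3LYP-D3(BJ)/def2-SVP to ωB97X-D/def2-SVP//B3LYP-D3(BJ)/def2-SVP, in electronic energy in the gas phase, raises the barrier, counted from the reactant at its lowest located minimum, by 7.2 kcal/mol.

With the shifts settled, how high is the barrier at each level? With the saddle point and the minima on both sides kept as optimised at B3LYP-D3(BJ)/def2-SVP, the barrier in electronic energy above the reactant at its lowest located minimum in the gas phase comes to 26.5 kcal/mol at B3LYP-D3(BJ)/def2-SVP, 27.4 kcal/mol at B3LYP/def2-SVP, 29.6 kcal/mol at PBE0-D3(BJ)/def2-SVP, 29.2 kcal/mol at PBE0-D3(BJ)/def2-TZVP, 35.4 kcal/mol at ωB97M-V/def2-TZVP and 33.7 kcal/mol at ωB97X-D/def2-SVP.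

One question is left: where do the separate molecules `CSC(=O)S` and `N#CC1=CCCC1` stand against `CSC(=S)OC1(C#N)CCCC1`? The calculation gives a 4.1 kcal/mol reaction energy in electronic energy between the separate, relaxed molecules of the two sides at B3LYP-D3(BJ)/def2-SVP in the gas phase. In the same order of levels as the barriers, next come a -4.4 kcal/mol reaction energy in electronic energy between the separate, relaxed molecules of the two sides at B3LYP/def2-SVP//B3LYP-D3(BJ)/def2-SVP in the gas phase and a 7.2 kcal/mol reaction energy in electronic energy between the separate, relaxed molecules of the two sides at PBE0-D3(BJ)/def2-SVP//B3LYP-D3(BJ)/def2-SVP in the gas phase. Then stand a 2.7 kcal/mol reaction energy in electronic energy between the separate, relaxed molecules of the two sides at PBE0-D3(BJ)/def2-TZVP//B3LYP-D3(BJ)/def2-SVP in the gas phase and a 3.4 kcal/mol reaction energy in electronic energy between the separate, relaxed molecules of the two sides at ωB97M-V/def2-TZVP//B3LYP-D3(BJ)/def2-SVP in the gas phase. The series closes with a 5.1 kcal/mol reaction energy in electronic energy between the separate, relaxed molecules of the two sides at ωB97X-D/def2-SVP//B3LYP-D3(BJ)/def2-SVP in the gas phase.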